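Exam question: describe what happens to the changing bonds along the path of `Fc1ccccc1[NH2+:4][BH3-:7].C[CH:1]=[O:2]>>Fc1ccccc1[NH:4][BH2:7].C[CH2:1][OH:2]`.

Two bonds have to form, H4-O2 and H7-C1, and two have to break, H4-N4 and B7-H7. The step drawn here, read from left to right, is a transfer of two hydrogens from an amine borane to a carbonyl group. On the left, N4 stands between the fluorinated benzene ring and B7 and bears two hydrogens, H4 among them. B7 bears three hydrogens, H7 among them. N4 carries a positive formal charge and B7 a negative one. In the second molecule, C1 bears a methyl group and one hydrogen and is doubly bonded to O2. On the right, N4 keeps one hydrogen, B7 keeps two, and both formal charges are gone. C1 now holds the former H7, O2 now holds the former H4, and C1-O2 drops to a single bond. B7-N4 is drawn single on both sides. H7 thus passes from boron to carbon and H4 from nitrogen to oxygen, so four atoms besides these two hydrogens are involved: N4, B7, C1 and O2. The fluorine and its ring take part in none of the four changing bonds.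

What is open is where the transition state lies, how high the barrier stands, and how the four bonds stand at that point. For the energies, unless something else is named, an energy here is an electronic energy at B3LYP-D3(BJ)/def2-SVP in the gas phase, and a barrier is counted from the complex of the two partners. The bond orders are of Wiberg's kind, in the IAO basis. The path runs in one stage.

Look at H4, between N4 and O2, and H7, between B7 and C1. At 3% of the stretch of the path in which the bonds change the electronic energy at B3LYP-D3(BJ)/def2-SVP in the gas phase is 5.4 kcal/mol above the complex of the two partners, with H4-O2 at 1.69 Å (bond order 0.10), H7-C1 at 1.98 Å (0.07), H4-N4 at 1.04 Å (0.79), B7-H7 at 1.23 Å (0.89).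

Where does the transition state lie? The transition state comes at 37% of the stretch of the path in which the bonds change.

How far have the four bonds changed at that point? The four forming and breaking bonds have made 37% of their change in bond order at the transition state, on average: by that measure (under 40% early, over 60% late) it is early; where it lies on the way, in per cent of the stretch, is another measure.

The bond to watch there is B7-H7. B7-H7 is further along than H4-O2 at the transition state, and at the transition state, B7-H7 is further along than H4-N4. B7-H7 and H7-C1 are about equally far along at the transition state, and H4-O2 and H4-N4 are about equally far along at the transition state.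

How high does the barrier stand? The climb comes out as a 10.4 kcal/mol barrier in electronic energy above the complex of the two partners at B3LYP-D3(BJ)/def2-SVP in the gas phase, with a 14.9 kcal/mol barrier in electronic energy above the complex of the two partners at ωB97M-V/def2-TZVP//B3LYP-D3(BJ)/def2-SVP in the gas phase beside it.

Back to the same four bonds, H4-O2, H7-C1, H4-N4 and B7-H7. At 97% of the stretch of the path in which the bonds change the electronic energy at B3LYP-D3(BJ)/def2-SVP in the gas phase is 11.5 kcal/mol below the complex of the two partners, with H4-O2 at 0.97 Å (bond order 0.80), H7-C1 at 1.11 Å (0.90), H4-N4 at 1.90 Å (0.07), B7-H7 at 2.05 Å (0.05). The point at 97% of that stretch is not the path's end: its energy stands 7.8 kcal/mol above the minimum at the product end of the path. The step has a reaction energy of -19.3 kcal/mol in electronic energy between the minima at the two ends of the path at B3LYP-D3(BJ)/def2-SVP in the gas phase.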